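Here is today's reaction, as drawn: `[H]/[N:7]=[CH:3]/C(=C)C.[CH3:2][NH:5][NH2:9]>>[NH:5]=[CH2:2].C=C(C)[CH:3]([NH2:7])[NH2:9]`. The forecaster thought of a cyclic group transfer, with everything happening in one pericyclic-type event. Let us fix who is who. Partner A is `[H]/[N:7]=[CH:3]/C(=C)C`, which bears C3 and N7, and partner B is `[CH3:2][NH:5][NH2:9]`, which bears C2, H2, N5 and N9. Now read the structures with me. H2 sits on C2, C2 is bonded to N5, and N5 is bonded to N9, while N7 and C3 share a double bond. What has to happen? N9-C3 and H2-N7 form, C2-H2 and N5-N9 break, C3-N7 drops to a single bond and C2-N5 rises to a double bond. Go round the atoms C2, H2, N7, C3, N9 and N5 and you have it: the reacting atoms form a ring of six.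

What would you say about the height of this step? The forecaster reasoned that the main cost would be a strong carbon-hydrogen bond breaking on a methyl carbon that it mistook for unactivated, when in fact that carbon is α to a nitrogen. That cost was thought to come in the same event as a new carbon-nitrogen single bond at a moderately electrophilic imine carbon. The forecaster argued that the weak nitrogen-nitrogen bond should break cheaply and help. It concluded that the barrier would be that of a poorly activated thermal hydrogen transfer moderated somewhat by the weak bond.

And the geometry? The forecaster reasoned that hydrogen transfer between carbon and nitrogen should stand near its midpoint, so C2-H2 should be clearly stretched. The forecaster expected N9-C3 to be longer than a full single bond but clearly bonding because its formation should precede full hydrogen transfer. What about the overall look? The forecaster assumed that bond breaking and forming would be about equally far along in a reaction close to thermoneutral. It concluded that the transition state should sit centrally.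

Now turn to the calculation, and start with the carbon-hydrogen bond that has to break. The optimised geometries give C2-H2 measuring 1.10 Å at the reactant end of the path and C2-H2 measuring 1.67 Å at the transition state. The forecast of 1.32 Å for C2-H2 came out 0.35 Å too short.

Next, the new bond at C3. You find N9-C3 measuring 1.48 Å at the product end of the path and N9-C3 measuring 1.66 Å at the transition state. The forecast of 1.95 Å for N9-C3 came out 0.29 Å too long.

What of the other two bonds? The optimised structure has H2-N7 measuring 1.16 Å and N5-N9 measuring 1.46 Å. Beside those two stand H2-N7 measuring 1.02 Å at the product end of the path and N5-N9 measuring 1.41 Å at the reactant end of the path.

Lengths are one measure, and bond orders are another. Charges are IAO charges and bond orders are Wiberg bond orders in the IAO basis, at B3LYP-D3(BJ)/def2-SVP. How far has each bond come? N9-C3 has made 73% of its change in bond order at the transition state, and C2-H2 has made 67% of its change in bond order. H2-N7 has made 65% of its change in bond order, while N5-N9 has made 8% of its change in bond order. The guess that breaking and forming would be about equally far along does not hold for N5-N9, which lags behind both forming bonds. On average the four forming and breaking bonds stand at 53% of their change in bond order. The shape of the saddle point comes next. The blind forecast that the transition state would be central holds: the saddle point is central.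

Read the bonds themselves now. The bond order of N5-N9 at the transition state, 0.95, is larger than that of C2-H2, 0.32. The bond order of H2-N7 at the transition state, 0.60, is smaller than that of N9-C3, 0.71. The two bonds of changing order show a C3-N7 bond order of 1.21 at the transition state and a C2-N5 bond order of 1.03.

And the sequence along the path? The path runs in one stage. Along the path C2-H2 and H2-N7 change together, and along the path N5-N9 lags behind C2-H2. Along the path N9-C3 changes before N5-N9.

Where do the charges stand? The calculation assigns a charge of -0.46 e on N9 at the reactant end of the path and a charge of -0.17 e on N9 at the transition state. For C2 the pair is a charge of -0.27 e on C2 at the reactant end of the path and a charge of -0.56 e on C2 at the transition state.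

What moves at the top of the path? The calculation locates a single imaginary frequency of 675i cm-1. Of the stretching of the four forming and breaking bonds in the imaginary mode, C2-H2 makes up 66%, and of the stretching of the four forming and breaking bonds in the imaginary mode, H2-N7 makes up 29%.

Finally, what does all this cost? The level is ωB97M-V/def2-TZVP//B3LYP-D3(BJ)/def2-SVP in the gas phase and the energies are given in electronic energy, unless something else is named; a barrier is counted from the complex of the two partners. Begin with the bending of the two molecules. The electronic distortion energy of partner B at B3LYP-D3(BJ)/def2-SVP in the gas phase, 59.9 kcal/mol, is larger than that of partner A, 28.5 kcal/mol. The 28.5 kcal/mol of electronic energy to distort partner A, the 59.9 kcal/mol of electronic energy to distort partner B and the electronic interaction energy of -31.2 kcal/mol between them add up to the barrier of 57.2 kcal/mol in electronic energy above the separated molecules at B3LYP-D3(BJ)/def2-SVP in the gas phase. The height you have been waiting for is a barrier of 60.8 kcal/mol in electronic energy above the complex of the two partners at ωB97M-V/def2-TZVP//B3LYP-D3(BJ)/def2-SVP in the gas phase. The blind forecast of 37.0 kcal/mol for the barrier in electronic energy above the complex of the two partners at ωB97M-V/def2-TZVP//B3LYP-D3(BJ)/def2-SVP in the gas phase came out 23.8 kcal/mol too low.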